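Take the reaction as drawn, and look at the groups on and next to its reacting atoms: `COc1ccc([C:7]#[N+:6][CH2-:8])cc1.FC(F)(F)C[C:3]#[CH:1]>>COc1ccc([C:7]2=[N:6][CH2:8][C:3](CC(F)(F)F)=[CH:1]2)cc1`. The step drawn here, read from left to right, is a 1,3-dipolar cycloaddition of a nitrile ylide to an alkyne. What sits on the ylide? C7 carries a phenyl ring with a methoxy group in the para position, and it has a triple bond to nitrogen. That nitrogen, N6, bears the positive formal charge, and on its other side stands C8, a methylene end with two hydrogens and the negative formal charge. And what about the alkyne? You can tell its two ends apart at once. C1 carries one hydrogen, while C3 carries a methylene group, and that methylene group bears a trifluoromethyl group. Which bonds are new? Two bonds form, C7-C1 and C8-C3. You can see from these labels that C7 meets the hydrogen-bearing end of the alkyne and C8 meets the end with the side chain. In the product, C7, N6, C8, C3 and C1 make a ring of five atoms. What has become of the two triple bonds? C1-C3 is drawn as a double bond in the product, and the carbon-nitrogen triple bond of the ylide is drawn as a double bond too. The product carries no formal charge on N6 or on C8. As its zero a barrier has the separated molecules; all barriers rest on electronic energies from B3LYP-D3(BJ)/def2-SVP; a solvent model enters by single points alone, on the geometries optimised in the gas phase. For this step the calculation gives a barrier of 4.5 kcal/mol in the gas phase and of 5.1 kcal/mol in a conductor-like polarizable continuum model of toluene; the shift with the change of medium is +0.6 kcal/mol. With 305 steps of this class counted, the shift of the barrier has +1.0 kcal/mol as its median and +0.6 kcal/mol to +1.4 kcal/mol as the span of eight in ten; this step belongs to those counted and lies at the lower edge of that span. If a further step of this class is in question, the estimate of the barrier in the conductor-like model of toluene is the value in the gas phase plus 1.0 kcal/mol, the margin being 0.4 kcal/mol, the farthest that the span runs from its median; the margin is as wide as the shift scatters in the class and says nothing of a model's accuracy. For the step at hand, 4.5 kcal/mol plus 1.0 kcal/mol gives 5.5 kcal/mol, while the conductor-like model of toluene gives 5.1 kcal/mol; the gap, 0.4 kcal/mol, lies inside the margin; without the 1.0 kcal/mol of the rule the gap is 0.6 kcal/mol.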